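Reaction as drawn: `COc1ccc([C:2]2=[C:7](C(F)(F)F)[CH2:8][S:6](=O)(=O)[CH2:9]2)cc1>>COc1ccc([C:2]([C:7](C(F)(F)F)=[CH2:8])=[CH2:9])cc1.O=[S:6]=O`. The step drawn here, read from left to right, is a cheletropic loss of sulfur dioxide from a 3-sulfolene to a diene.

Start with what hangs on the ring. C2 carries a para-methoxyphenyl group, attached through a benzene carbon, with the methoxy group para to that attachment. C7 carries a trifluoromethyl group. C2 and C7 are the two alkene carbons of the ring, and neither bears a hydrogen. C8 and C9 are methylene carbons with two hydrogens each, and each is bonded to S6. S6 bears two oxo oxygens and sits between those two methylene carbons. Going round, the ring runs C2, C7, C8, S6, C9 and back to C2: five atoms, four of them carbon. The two methylene carbons differ as drawn: C8 is attached to the carbon with the trifluoromethyl group, C9 to the carbon with the aryl group.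

Now the bond changes. C8-S6 breaks and C9-S6 breaks in the same step, and S6 departs with both its oxygens as sulfur dioxide, `O=S=O`. C8-C7 rises to a double bond, C2-C9 rises to a double bond, and C7-C2 drops to a single bond. The five-membered ring is gone. What is new in the diene `[CH2:9]=[C:2]([C:7](=[CH2:8])C(F)(F)F)c1ccc(OC)cc1` is the pair of carbon-carbon double bonds, with C8 and C9 now methylene ends bearing two hydrogens and no sulfur. The aryl and trifluoromethyl groups stay on C2 and C7, and no bond inside either group changes as drawn.

Barriers from the reactant at its lowest located minimum, in electronic energy, in the gas phase, on geometries optimised at B3LYP-D3(BJ)/def2-SVP. At M06-2X/def2-TZVP this step's barrier is 33.3 kcal/mol, at ωB97M-V/def2-TZVP 35.3 kcal/mol: a move by +2.0 kcal/mol. Over 477 steps of the class, computed alike, that change has a median of +2.1 kcal/mol; its middle eight tenths run from +1.7 kcal/mol to +2.7 kcal/mol: this step lies inside that span. Add the class's median to a barrier at M06-2X/def2-TZVP: in eight of ten or more of these steps the sum lay within 0.6 kcal/mol of the barrier at ωB97M-V/def2-TZVP; on a next step of the class allow for as much. This step's own sum, 35.4 kcal/mol, misses its barrier at ωB97M-V/def2-TZVP by 0.1 kcal/mol: within the allowance.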